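`CC[CH-:3][N+:4](C)(C)[CH2:6][CH3:9]`

Bonds H9-C3, H9-C9 and C6-N4 are the ones to make and break in `CC[CH-:3][N+:4](C)(C)[CH2:6][CH3:9]>>CC[CH2:3][N:4](C)C.[CH2:6]=[CH2:9]`. The step drawn here, read from left to right, is an alpha',beta elimination of a free ammonium ylide over five centres, the ylide carbon taking the beta hydrogen, giving an alkene and a tertiary amine. On the left stands one molecule, `CC[CH-:3][N+:4](C)(C)[CH2:6][CH3:9]`. N4 carries the formal plus charge and four carbons: two methyl groups, C3 and C6. C3, bonded to N4, carries the formal minus charge, one hydrogen and an ethyl group. C6 and C9 make up the second ethyl group, the one on N4, and H9 is one of the three hydrogens on its end carbon C9. On the right stand two neutral molecules, the amine `CC[CH2:3][N:4](C)C` and ethene `[CH2:6]=[CH2:9]`. H9 passes from C9 to C3: H9-C9 breaks and H9-C3 forms, and C3 then bears two hydrogens. C6-N4 breaks too, which leaves N4 with three carbons and no formal charge. C9-C6 rises to a double bond, with two hydrogens on each carbon. Each reaction energy is taken between the separate, relaxed molecules of the two sides; both levels are run on one set of geometries, from B3LYP-D3(BJ)/def2-SVP; the energies are electronic, in the gas phase. This step's reaction energy is -46.8 kcal/mol at B3LYP/def2-SVP and -40.0 kcal/mol at B3LYP-D3(BJ)/def2-SVP; that is a shift of +6.8 kcal/mol. Within the class, over 34 counted steps, shifts run from +6.8 kcal/mol to +7.9 kcal/mol in eight cases of ten, with a median of +7.7 kcal/mol; among those counted, this step lies at the lower end of that span. For a further step in this class, add 7.7 kcal/mol to its reaction energy at B3LYP/def2-SVP to estimate the one at B3LYP-D3(BJ)/def2-SVP, usually to within 0.9 kcal/mol, that span's farthest reach from its median; such a margin covers the move from one level to the other and says nothing of the error left at the second. On this step: -46.8 kcal/mol plus 7.7 kcal/mol gives -39.1 kcal/mol; the calculation at B3LYP-D3(BJ)/def2-SVP has -40.0 kcal/mol, a gap of 0.9 kcal/mol, inside the margin.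

How often such an estimate holds was counted on some computed cases of the class; for further cases it may hold less often.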